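Let us begin with what the forecaster could see, and what it could not. It had the two drawn structures, the list of bonds that change, and the method to be used. It had no energy, no length and no bond order from the calculation. You are in the same position for the next few minutes, so look at the reactant with me: `C1=[N:7][CH2:2][CH2:6]CO1`. It is a ring of six atoms. C2 sits between N7 and C6 and carries H2. The product is the open chain `C(OC[CH3:6])=[N+:7]=[CH-:2]`.

What must happen? C6-C2 breaks, and that opens the ring. C2-H2 breaks, and C6-H2 forms, so the hydrogen moves from one carbon to its neighbour. The three reacting atoms C2, H2 and C6 make a ring of three atoms at the transition state. In the drawn product C2 bears a formal negative charge and N7 a formal positive one, and C6 has become the end of an ethyl group.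

How did the forecaster reason from there? The forecaster reasoned that an ordinary closed ring was being turned into a dipolar open chain of high energy. It expected the transition state to lie toward the product side for that reason. The forecaster argued that the bond between the two carbons would have to stretch before the hydrogen could settle on its new carbon. It therefore expected the old bond to hydrogen to be long at the saddle point, and it expected the new one to be close to its final length. The forecaster held that a hydrogen shift joined to the rupture of a sigma bond should cost a great deal of energy, and it thought that the lack of any helping group on C2 beyond the nitrogen would add to the cost.

Now to the geometry. At the start the calculation gives C6-C2 measuring 1.53 Å at the reactant end of the path and C2-H2 measuring 1.11 Å. At the saddle point it gives 1.38 Å for C6-H2 and 1.24 Å for C2-H2 and 2.24 Å for C6-C2 at the transition state. Where does the hydrogen sit between its two carbons? The calculation finds that C6-H2 at the transition state, 1.38 Å, is longer than C2-H2, 1.24 Å.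

How far has each bond gone? A word on the bookkeeping: the bond orders are of Wiberg's kind, in the IAO basis and the charges are IAO charges, at B3LYP-D3(BJ)/def2-SVP. By that count, C6-C2 has made 54% of its change in bond order at the transition state, and C2-H2 has made 40% of its change in bond order. For the new bond, C6-H2 has made 38% of its change in bond order. The calculation also finds that on average the three forming and breaking bonds stand at 44% of their change in bond order, and that along the path the bonds change in one stage. The nitrogen joins in too, and the calculation gives a bond order of 1.41 for N7-C2 at the transition state.

You now need an energy, and with it a convention: the level is ωB97M-V/def2-TZVP//B3LYP-D3(BJ)/def2-SVP in the gas phase and the energies are given in electronic energy, unless something else is named; a barrier is counted from the minimum at the reactant end of the path. The calculation gives a barrier of 89.2 kcal/mol in electronic energy above the minimum at the reactant end of the path at ωB97M-V/def2-TZVP//B3LYP-D3(BJ)/def2-SVP in the gas phase. For the whole step it gives a reaction energy of 58.6 kcal/mol in electronic energy between the minima at the two ends of the path at ωB97M-V/def2-TZVP//B3LYP-D3(BJ)/def2-SVP in the gas phase.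

Now take the guesses one at a time. On the new bond to hydrogen, the blind forecast of 1.25 Å for C6-H2 at the transition state came out 0.13 Å too short, which counts as a hit. On the old bond to hydrogen, the forecast of 1.48 Å for C2-H2 came out 0.24 Å too long. On the place of the saddle point along the path, the blind forecast that the transition state would be late does not hold: this is a central transition state. On the height of the climb, the blind forecast of 76.0 kcal/mol for the barrier in electronic energy above the minimum at the reactant end of the path at ωB97M-V/def2-TZVP//B3LYP-D3(BJ)/def2-SVP in the gas phase came out 13.2 kcal/mol too low.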